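On the whiteboard we have the reaction as drawn: `[H]/N=[C:8](/O)[C:1](=C)/[C:7](O)=[N:6]/C>>[H]/N=[C:8](/O)[N:6](C)[C:7](O)=[C:1]=C`. Among the carbon that bears the terminal methylene group, the two hydroxy-bearing carbons beside it and the nitrogen with the methyl group, whose charge turns negative the most on the way to the transition state?

We see a chain in which a central alkene carbon holds two carbon-nitrogen double-bond groups, each with a hydroxy group. One of these groups migrates from carbon to nitrogen: C8-N6 forms and C8-C1 breaks, through a ring of four reacting atoms, and the product is drawn with an allene unit.

The IAO charges on the labelled atoms, at B3LYP-D3(BJ)/def2-SVP, in e, each at the reactant end of the path, at the transition state and at the product end: C8 0.37, 0.43, 0.43; C1 -0.04, -0.23, -0.13; C7 0.33, 0.37, 0.26; N6 -0.31, -0.11, -0.18.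

C1 is the carbon that bears the terminal methylene group, the middle of the allene in the product, and on the way to the transition state C1 has become more negative by 0.19 e: the largest such shift among the labelled atoms. N6 is the nitrogen with the methyl group, drawn doubly bonded to C7 in the reactant, and on the way to the transition state N6 has become more positive by 0.20 e: the largest such shift among the labelled atoms.

Once more in the order reactant end of the path, transition state, product end, the bonds that change have these Wiberg orders (IAO basis, at B3LYP-D3(BJ)/def2-SVP): C8-N6 0.01, 0.76, 1.08; C8-C1 0.97, 0.47, 0.01; C7-C1 1.01, 1.15, 1.74; C7-N6 1.79, 1.46, 1.04.

The migrating carbon C8 keeps its hydroxy group and its imine nitrogen throughout, and among the bonds that form or break the one furthest along at the transition state is C8-N6, which forms, at 70% of its change in bond order; the one least far along is C8-C1, which breaks, at 52%. Over the bonds that form or break (C8-N6 and C8-C1), and not over those that only change their order, the synchronicity at the transition state comes to 0.85; at 1 all of them would have gone through the same share of their change in bond order. Added up over the changing bonds that end at one atom, the Wiberg orders at the reactant end of the path, at the transition state and at the product end come to: C1 (C8-C1 and C7-C1): 1.98, 1.62, 1.75, lowest at the transition state; N6 (C8-N6 and C7-N6): 1.80, 2.22, 2.12, highest at the transition state.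

For this migration of the C8 group across the four-membered ring of reacting atoms, we write down from the calculation a barrier of 63.7 kcal/mol in electronic energy above the minimum at the reactant end of the path at ωB97M-V/def2-TZVP//B3LYP-D3(BJ)/def2-SVP in the gas phase.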